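`C[C:6](c1ccccc1)=[N+:3]=[N-:7].FC(F)(F)[C:5]#[CH:4]`

Look at what sits on the reacting atoms. C6 carries a methyl group and a phenyl ring and is joined to N3, and N7 stands at the far end of that chain. In the partner, C4 bears only a hydrogen, while C5 carries the trifluoromethyl group. Here is the reaction as drawn: `C[C:6](c1ccccc1)=[N+:3]=[N-:7].FC(F)(F)[C:5]#[CH:4]>>C[C@:6]1(c2ccccc2)[N:3]=[N:7][C:5](C(F)(F)F)=[CH:4]1`.

As drawn, from left to right, this step is a 1,3-dipolar cycloaddition of a diazo compound to an alkyne.

Which bonds must change? C6-C4 forms and N7-C5 forms, so two bonds form, C6-N3 drops to a single bond, and C4-C5 drops to a double bond. The product ring holds five atoms: C6, N3, N7, C5 and C4.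

What would you expect from these structures alone? The forecaster reasoned that the trifluoromethyl group would make the alkyne a good partner for the diazo carbon. It reasoned that the phenyl ring would slightly raise the barrier, while the trifluoromethyl group should lower it. It expected a facile step in electronic energy. The forecaster argued that two pi bonds would give way to two new sigma bonds. It reasoned that losing the stabilised diazo group would cost some energy, and it still expected a downhill reaction.

Time for the calculation. What follows is electronic energy at ωB97M-V/def2-TZVP on geometries from B3LYP-D3(BJ)/def2-SVP in the gas phase, with each barrier counted from the separated molecules, wherever nothing else is named.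

How high is the barrier? The calculation gives a 9.5 kcal/mol barrier at ωB97M-V/def2-TZVP//B3LYP-D3(BJ)/def2-SVP in the gas phase, in electronic energy, above the separated molecules. The blind forecast of 12.0 kcal/mol for the barrier in electronic energy above the separated molecules at ωB97M-V/def2-TZVP//B3LYP-D3(BJ)/def2-SVP in the gas phase came out 2.5 kcal/mol too high.

Now you can change the kind of energy, one term at a time. Zero-point energy is the energy of vibration that every molecule keeps even in its lowest state. Add that term and you have a 10.2 kcal/mol barrier at ωB97M-V/def2-TZVP//B3LYP-D3(BJ)/def2-SVP in the gas phase, in electronic energy with zero-point energy, above the separated molecules. What about enthalpy? Next comes a 9.9 kcal/mol barrier at ωB97M-V/def2-TZVP//B3LYP-D3(BJ)/def2-SVP in the gas phase, in enthalpy, above the separated molecules. With free energy you meet a 21.8 kcal/mol barrier at ωB97M-V/def2-TZVP//B3LYP-D3(BJ)/def2-SVP in the gas phase, in free energy (harmonic, 1 atm), above the separated molecules. Change the treatment of the low modes and you have a 23.2 kcal/mol barrier at ωB97M-V/def2-TZVP//B3LYP-D3(BJ)/def2-SVP in the gas phase, in free energy (low modes after Grimme, 1 atm), above the separated molecules. And the standard state? The harmonic treatment comes to a 19.9 kcal/mol barrier at ωB97M-V/def2-TZVP//B3LYP-D3(BJ)/def2-SVP in the gas phase, in free energy (harmonic, 1 M), above the separated molecules. The treatment of the low modes comes to a 21.3 kcal/mol barrier at ωB97M-V/def2-TZVP//B3LYP-D3(BJ)/def2-SVP in the gas phase, in free energy (low modes after Grimme, 1 M), above the separated molecules.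

Now keep the structures and change the method. Level after level on the same structures (the saddle point and the minima on both sides, from B3LYP-D3(BJ)/def2-SVP), the barrier in electronic energy above the separated molecules in the gas phase reads 7.0 kcal/mol at B3LYP-D3(BJ)/def2-SVP, 8.8 kcal/mol at M06-2X/6-311+G(d,p), 8.1 kcal/mol at PBE0-D3(BJ)/def2-TZVP, 12.2 kcal/mol at ωB97X-D/def2-TZVP and 9.5 kcal/mol at ωB97M-V/def2-TZVP. What does each move away from the starting method amount to? Going from B3LYP-D3(BJ)/def2-SVP to M06-2X/6-311+G(d,p)//B3LYP-D3(BJ)/def2-SVP, in electronic energy in the gas phase, raises the barrier, counted from the separated molecules, by 1.8 kcal/mol. Next, going from B3LYP-D3(BJ)/def2-SVP to PBE0-D3(BJ)/def2-TZVP//B3LYP-D3(BJ)/def2-SVP, in electronic energy in the gas phase, raises the barrier, counted from the separated molecules, by 1.1 kcal/mol. The third move is this one: going from B3LYP-D3(BJ)/def2-SVP to ωB97X-D/def2-TZVP//B3LYP-D3(BJ)/def2-SVP, in electronic energy in the gas phase, raises the barrier, counted from the separated molecules, by 5.2 kcal/mol.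

What about a surrounding solvent? Take the polar medium, with its two models. At B3LYP-D3(BJ)/def2-SVP, in electronic energy, a conductor-like polarizable continuum model of acetonitrile in place of the gas phase moves the barrier, counted from the separated molecules, by 0.1 kcal/mol: the two values count as about the same. Then, at B3LYP-D3(BJ)/def2-SVP, in electronic energy, the SMD (solvation model based on density) continuum model of acetonitrile in place of the gas phase moves the barrier, counted from the separated molecules, by 0.8 kcal/mol: the two values count as about the same. Now take the other medium. At B3LYP-D3(BJ)/def2-SVP, in electronic energy, a conductor-like polarizable continuum model of toluene in place of the gas phase moves the barrier, counted from the separated molecules, by 0.0 kcal/mol: the two values count as about the same. Then, at B3LYP-D3(BJ)/def2-SVP, in electronic energy, the SMD (solvation model based on density) continuum model of toluene in place of the gas phase moves the barrier, counted from the separated molecules, by 0.4 kcal/mol: the two values count as about the same.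

Where does the step lead? The path ends with a reaction energy of -53.5 kcal/mol at ωB97M-V/def2-TZVP//B3LYP-D3(BJ)/def2-SVP in the gas phase, in electronic energy, between the minima at the two ends of the path. The same path also carries a reaction energy of -46.9 kcal/mol at B3LYP-D3(BJ)/def2-SVP in the gas phase, in electronic energy, between the minima at the two ends of the path. The separated molecules give a reaction energy of -57.8 kcal/mol at ωB97M-V/def2-TZVP//B3LYP-D3(BJ)/def2-SVP in the gas phase, in electronic energy, between the separate, relaxed molecules of the two sides. The blind forecast of -42.0 kcal/mol for the reaction energy in electronic energy between the separate, relaxed molecules of the two sides at ωB97M-V/def2-TZVP//B3LYP-D3(BJ)/def2-SVP in the gas phase came out 15.8 kcal/mol too high.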